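Bonds to make and break in `C/[N:9]=[CH:4]/[CH-:1][N+:6]#[C:8]c1ccc(Cl)cc1>>C[n:9]1[cH:4][cH:1][n:6][c:8]1-c1ccc(Cl)cc1`, by label: make C8-N9, break none.

As drawn, from left to right, this step is a ring closure of a C-imidoyl nitrile ylide to an imidazole.

On the left is an open chain carrying formal charges, minus on C1 and plus on N6. A methyl group sits on N9, and N9 is double-bonded to C4. C4 and C1 are singly bonded to each other and carry one hydrogen apiece. C1 is attached to N6, and N6 is triple-bonded to C8, which bears a para-chlorophenyl group. The two ends of the chain are N9 and C8, each with one substituent. On the right is a neutral imidazole, a five-membered ring with two nitrogens. The new C8-N9 bond links the methyl-bearing nitrogen directly to the aryl-bearing carbon. N9 now has three single bonds and no formal charge, and N6 is a ring nitrogen with no substituent. Writing the ring with alternating double bonds, C1-C4 rises to a double bond and C4-N9 drops to a single bond in the same step. C8-N6 goes from triple to double in that drawing.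

Electronic energies in the gas phase are used throughout; by reaction energy is meant the difference between the reactant and the product, each at its lowest located minimum; both levels are run on one set of geometries, from B3LYP-D3(BJ)/def2-SVP.

At B3LYP-D3(BJ)/def2-SVP this step's reaction energy is -58.4 kcal/mol; at ωB97M-V/def2-TZVP it is -66.2 kcal/mol: a shift of -7.8 kcal/mol.

For this class (77 counted steps), the median shift is -7.2 kcal/mol and eight of ten fall between -8.3 kcal/mol and -6.1 kcal/mol; this step, one of those counted, lies inside that span.

Given a further step of the class, the reaction energy at ωB97M-V/def2-TZVP is estimated as the one at B3LYP-D3(BJ)/def2-SVP less 7.2 kcal/mol, give or take 1.1 kcal/mol, that span's farthest reach from its median; it is the shift's spread that the margin measures: how near either level comes to the true value is another matter.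

This step by the rule: -58.4 kcal/mol less 7.2 kcal/mol comes to -65.6 kcal/mol; the calculation at ωB97M-V/def2-TZVP has -66.2 kcal/mol, a gap of 0.6 kcal/mol, inside the margin; the rule aside, 7.8 kcal/mol separates the value at B3LYP-D3(BJ)/def2-SVP from the value at ωB97M-V/def2-TZVP.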